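In the step `C[B:7](C)[CH2:6]/[CH:4]=[CH:3]\c1ccc([N+](=O)[O-])cc1>>C[B:7](C)[C@H:3](c1ccc([N+](=O)[O-])cc1)[CH:4]=[CH2:6]`, which bonds change, and how far along its path does the saddle point lie among steps of its kind?

Start at boron, where the two sides of the arrow differ: B7-C3 has to form, and B7-C6 has to break. The step drawn here, read from left to right, is a 1,3-borotropic shift of an allylboron compound.

Now read the left-hand structure atom by atom. Boron B7 carries two methyl groups, and its third bond goes to C6, a methylene carbon. C6 is joined to C4 by a single bond, and C4 is joined to C3 by a double bond. C4 and C3 each carry one hydrogen. C3 also carries a benzene ring, and that ring has a nitro group in the para position to C3. So C6, C4 and C3 form a chain of three carbons, with boron at one end and the nitrophenyl ring at the other.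

Next, the right-hand structure. B7 still carries its two methyl groups, and its third bond now goes to C3. C3 therefore carries four different groups: boron, the nitrophenyl ring, hydrogen and C4, and it is drawn with a defined configuration. C4 keeps its hydrogen. C6 has lost boron and is now a terminal methylene carbon, with the two hydrogens it had on the left.

Along the chain, two further bonds change as well. C6-C4 rises to a double bond. C4-C3 drops to a single bond. So the double bond has moved one position along the chain, and boron has moved from one end of the chain to the other. Counted up, one bond forms, one breaks, and two change their order, all in the same step. The groups at the reacting atoms are thus two methyl groups on B7 and the nitrophenyl ring on C3, with hydrogens on C6, C4 and C3.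

Energies are electronic, at B3LYP-D3(BJ)/def2-SVP in the gas phase, counted from the minimum at the reactant end of the path; how far a bond has come means the share made of its change in Wiberg bond order between the path's two ends. 15.8 kcal/mol up to the saddle point, +4.4 kcal/mol from end to end of the path. The saddle point in numbers: B7-C3 1.86 Å (bond order 0.55) and B7-C6 1.86 Å (bond order 0.54). 52%: so far, on the mean, the two forming and breaking bonds have come at the saddle point; over 52 steps of the class, computed alike, the median is 54%, and the middle eight tenths run from 51% to 58%: this step lies at the lower edge of that span, within a point of its end. Halved at the median of their reaction energies, +5.4 kcal/mol, these steps show a median of 53% at the saddle points of the less uphill half and of 54% in the other half: within a point of each other: in this class the two halves do not part; this step is of the less uphill half. Three classes, computed alike and ordered by their median reaction energies, each with that median and, behind it, the median of how far the bonds have come at its saddle points: 449 steps of the kind a 1,3-dipolar cycloaddition of a sulfine (a thiocarbonyl oxide) to an alkene: -32.0 kcal/mol, 37%; 397 steps of the kind a 1,3-dipolar cycloaddition of a nitrone to an alkene: -20.2 kcal/mol, 39%; this step's own class, 52 steps: +5.4 kcal/mol, 54%. Within 4 points of the median of this step's class: there lie eight of ten or more of its steps, and so much a next step of the class has to allow for. At the more reliable ωB97M-V/def2-TZVP the median reaction energy for the 1,3-dipolar cycloaddition of a sulfine to an alkene would be about -28 kcal/mol in place of -32.0 kcal/mol.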